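On seeing `CCO[C:2]1=[C:1](Cl)[CH2:9][N:3]=[N:4][CH2:6]1>>CCO[C:2]([C:1](Cl)=[CH2:9])=[CH2:6].[N:3]#[N:4]`, the forecaster pictured six electrons moving in a cycle, with C6-N4 and C9-N3 both stretched at one saddle point.

The step drawn here, read from left to right, is a retro-Diels-Alder loss of dinitrogen from a 3,6-dihydropyridazine to a diene.

Atoms first, so I keep them straight later. The ring has six atoms, in the order C2, C1, C9, N3, N4, C6. C2 carries the ethoxy group and C1 carries the chlorine, and these two carbons share the ring carbon-carbon double bond. C9 is bonded to C1 and N3, and C6 is bonded to C2 and N4, so both are methylene carbons sitting between an alkene carbon and a nitrogen. Reading across the arrow, C9-N3 breaks and C6-N4 breaks. C9-C1 rises to a double bond and C2-C6 rises to a double bond, while C1-C2 drops to a single bond. N4-N3 rises to a triple bond, and that nitrogen pair leaves as free dinitrogen. What stays behind is an open chain with methylene ends at C9 and C6, the chlorine still on C1 and the ethoxy group still on C2.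

The forecaster reasoned that the new triple bond and the release of a conjugated diene should give a very large driving force. It reasoned that such a driving force should put the transition state early. The carbon-nitrogen bonds would then be moderately stretched and would not yet be close to broken. The forecaster argued that losing dinitrogen from a ring like this should be easier than an ordinary ring fragmentation. It expected the substituted diene to bring the barrier down slightly. It also thought the ethoxy group could stabilize partial charge or radical character at C2, which would lower the barrier further. The forecaster argued that the ethoxy group should feed electron density into the fragment on its side of the ring, so C6-N4 should be the longer of the two bonds. It judged that the chlorine on C1 would help less with the forming double bond, so C9-N3 should be slightly shorter.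

Now for the calculation. Convention for everything below: energies are given in electronic energy at ωB97M-V/def2-TZVP//B3LYP-D3(BJ)/def2-SVP in the gas phase, unless something else is named, and a barrier is counted from the minimum at the reactant end of the path. Over the whole step the calculation arrives at a reaction energy in electronic energy between the minima at the two ends of the path at ωB97M-V/def2-TZVP//B3LYP-D3(BJ)/def2-SVP in the gas phase that comes to -40.0 kcal/mol.

The continuum models go down here for reference. Going from the gas phase to the SMD (solvation model based on density) continuum model of acetonitrile at B3LYP-D3(BJ)/def2-SVP, in electronic energy, moves the barrier, counted from the reactant at its lowest located minimum, by 0.7 kcal/mol, which counts as about the same. Going from the gas phase to the SMD (solvation model based on density) continuum model of toluene at B3LYP-D3(BJ)/def2-SVP, in electronic energy, moves the barrier, counted from the reactant at its lowest located minimum, by 0.8 kcal/mol, which counts as about the same.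

Next, the height of the climb across five methods. With the saddle point and the minima on both sides kept as optimised at B3LYP-D3(BJ)/def2-SVP, the barrier in electronic energy above the minimum at the reactant end of the path in the gas phase comes to 10.6 kcal/mol at B3LYP-D3(BJ)/def2-SVP, 12.4 kcal/mol at M06-2X/def2-TZVP, 14.1 kcal/mol at ωB97X-D/6-311+G(d,p), 16.1 kcal/mol at ωB97X-D/def2-SVP and 13.2 kcal/mol at ωB97M-V/def2-TZVP. The blind forecast of 29.0 kcal/mol for the barrier in electronic energy above the minimum at the reactant end of the path at ωB97M-V/def2-TZVP//B3LYP-D3(BJ)/def2-SVP in the gas phase came out 15.8 kcal/mol too high.

Then the shape of the path. The path has a single stage, with a single imaginary frequency of 534i cm-1 at the saddle point.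

The two ends of the ring carry different substituents, so each breaking bond gets its own line in these notes. Begin with C9-N3, which goes from a C9-N3 distance of 1.50 Å at the reactant end of the path to a C9-N3 distance of 1.77 Å at the transition state. The forecast of 2.06 Å for C9-N3 came out 0.29 Å too long. The other bond goes from a C6-N4 distance of 1.50 Å at the reactant end of the path to a C6-N4 distance of 1.87 Å at the transition state. The forecast of 2.18 Å for C6-N4 came out 0.31 Å too long. C6-N4 at the transition state, 1.87 Å, is longer than C9-N3, 1.77 Å. The motion across the barrier is worth a line too: C9-N3 makes up 47% of the stretching of the two breaking bonds in the imaginary mode, and C6-N4 makes up 53% of the stretching of the two breaking bonds in the imaginary mode.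

Last question: how far has each bond come at the top? For reading the electrons, bond orders are Wiberg bond orders in the IAO basis and charges are IAO charges, at B3LYP-D3(BJ)/def2-SVP. The carbon skeleton shows C9-C1 with a bond order of 1.25 at the transition state, C2-C6 with a bond order of 1.24 and C1-C2 with a bond order of 1.44. The ring bonds to nitrogen stand at C9-N3 with a bond order of 0.63 and C6-N4 with a bond order of 0.58, beside N4-N3 with a bond order of 2.33. C9-N3 has made 34% of its change in bond order, and C6-N4 has made 40% of its change in bond order. On average the two breaking bonds stand at 37% of their change in bond order, and the calculation assigns a synchronicity of 0.92 at the transition state. The blind forecast that the transition state would be early holds: the transition state is early.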